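`CC(=O)[C@@:9]1(C)[CH:4]=[CH:7][CH2:5]1`

Notes for later, on one small ring.

C9 is the carbon to look at: it carries an acetyl group and a methyl group, and no hydrogen. Its two ring neighbours are C4, which has one hydrogen and is doubly bonded to C7, and C5, a methylene. C7 also has one hydrogen and links the ring back to C5. The acetyl group sits directly on C9, so its carbonyl carbon is a neighbour of the ring.

The step as drawn: `CC(=O)[C@@:9]1(C)[CH:4]=[CH:7][CH2:5]1>>CC(=O)/[C:9](C)=[CH:4]\[CH:7]=[CH2:5]`.

The left side is a cyclobutene, a four-membered ring with one double bond, and C9 is a stereocentre there. The right side has no ring at all: it is an open carbon chain with double bonds at C9-C4 and C7-C5.

Now go through it atom by atom. C9 and C5 are bonded on the left and unconnected on the right, so C9-C5 breaks. That is the one sigma bond lost, and no new sigma bond appears anywhere. C9-C4 rises to a double bond, C7-C5 rises to a double bond, and C4-C7 drops to a single bond. Two curved arrows are enough: the electrons of C9-C5 move into the link between C9 and C4, and the pi electrons of C4-C7 move into the link between C7 and C5.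

The acetyl and methyl groups keep their places on C9, which stops being a stereocentre and becomes an alkene carbon. As drawn, the acetyl group on the right stands on the same side of the C9-C4 double bond as the vinyl group made of C7 and C5, and the methyl group stands opposite. The carbonyl and the two new double bonds form one unbroken run of alternating double and single bonds, which the reactant lacks.

So this is an electrocyclic ring opening, in one step with one saddle point between the two ends. How high is that saddle point?

Each number in a solvent rests on single points at the gas-phase geometries, in electronic energy at B3LYP-D3(BJ)/def2-SVP, and is set against the gas phase; the barrier is counted from the minimum at the reactant end of the path; up to 0.5 kcal/mol counts as about the same. For this ring opening the calculation finds a barrier of 27.2 kcal/mol in the gas phase. In the conductor-like model acetonitrile lowers the barrier by 0.8 kcal/mol and toluene lowers it by 0.4 kcal/mol: the second counts as about the same as in the gas phase. In SMD acetonitrile lowers the barrier by 0.1 kcal/mol and toluene raises it by 0.2 kcal/mol: both count as about the same as in the gas phase. Between the conductor-like model and SMD the barrier differs most for acetonitrile: by 0.7 kcal/mol, SMD's being the higher. Charges are IAO charges. The labelled atoms as drawn are the ring carbons C9, C4, C7 and C5, and at them C9-C5 breaks, C9-C4 and C7-C5 each rise to a double bond, and C4-C7 drops to a single bond. The labelled atoms bear about as much charge, whatever its sign, at the transition state as at the reactant end of the path. Of every 100 steps computed alike whose labelled atoms bear about as much charge, signs aside, at the transition state, acetonitrile in the conductor-like model lowers the barrier in 51, leaves it about the same in 33 and raises it in 16: this step is one of the 51 with the lower barrier; in SMD acetonitrile leaves this step's barrier about the same.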